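`O=[C:1]1[CH:8]=[C:6](c2ncco2)[C@H:4]1Cl`

Start with the four-membered ring on the left of the reaction and see what hangs on it. C1 carries the carbonyl oxygen, C4 carries a chlorine and a hydrogen, C6 carries a five-membered ring holding one nitrogen and one oxygen, and C8, between C1 and C6, carries a hydrogen. Here is the reaction as drawn: `O=[C:1]1[CH:8]=[C:6](c2ncco2)[C@H:4]1Cl>>O=[C:1]=[CH:8]/[C:6](c1ncco1)=[CH:4]\Cl`.

As drawn, from left to right, this step is an electrocyclic ring opening of a cyclobutenone to a vinylketene.

What changes? You can read that off the two sides. The ring bond C1-C4 breaks. C6-C4 rises to a double bond, C8-C6 drops to a single bond, and C1-C8 rises to a double bond, so C1 stands in the open chain with a double bond on each side.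

That leaves the open questions. How high is the saddle point between these two sides? Does the step release energy or take it up? And what answer does each level of theory give?

You need geometries to begin with. The saddle point and the minima on both sides were optimised at B3LYP-D3(BJ)/def2-SVP, the geometry's own level. Every other level you meet here is a single point on those geometries.

Unless something else is named, an energy here is an electronic energy at B3LYP-D3(BJ)/def2-SVP in the gas phase, and a barrier is counted from the reactant at its lowest located minimum.

So what is the climb at the geometry's own level? The calculation finds a barrier in electronic energy above the reactant at its lowest located minimum at B3LYP-D3(BJ)/def2-SVP in the gas phase that comes to 31.4 kcal/mol. For the step as a whole, you get a reaction energy of -7.2 kcal/mol in electronic energy between the separate, relaxed molecules of the two sides at B3LYP-D3(BJ)/def2-SVP in the gas phase.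

Now keep those geometries and take the next level. What does the saddle point cost there? The answer is a barrier in electronic energy above the reactant at its lowest located minimum at M06-2X/6-31G(d)//B3LYP-D3(BJ)/def2-SVP in the gas phase that comes to 35.2 kcal/mol. The two sides of the step are separated by a reaction energy of -4.0 kcal/mol in electronic energy between the separate, relaxed molecules of the two sides at M06-2X/6-31G(d)//B3LYP-D3(BJ)/def2-SVP in the gas phase. And the shift? Going from B3LYP-D3(BJ)/def2-SVP to M06-2X/6-31G(d)//B3LYP-D3(BJ)/def2-SVP, in electronic energy in the gas phase, raises the barrier, counted from the reactant at its lowest located minimum, by 3.8 kcal/mol.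

One more single point on those geometries remains. Here you have a barrier in electronic energy above the reactant at its lowest located minimum at M06-2X/6-311+G(d,p)//B3LYP-D3(BJ)/def2-SVP in the gas phase that comes to 34.1 kcal/mol. For the two sides, you find a reaction energy of -5.5 kcal/mol in electronic energy between the separate, relaxed molecules of the two sides at M06-2X/6-311+G(d,p)//B3LYP-D3(BJ)/def2-SVP in the gas phase. What is the shift this time? Going from B3LYP-D3(BJ)/def2-SVP to M06-2X/6-311+G(d,p)//B3LYP-D3(BJ)/def2-SVP, in electronic energy in the gas phase, raises the barrier, counted from the reactant at its lowest located minimum, by 2.7 kcal/mol.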